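We start at the board with the two molecules as drawn. The diene is `CO[C:7]([CH:5]=[CH2:6])=[CH2:2]`: the methoxy group sits on C7, C7 is bonded to the terminal methylene C2 on one side and to C5 on the other, and C5 carries the second terminal methylene, C6. The dienophile is `O=C1C[C:8](=[CH2:4])C(=O)O1`: a five-membered ring with two carbonyl groups joined through the ring oxygen, and an exocyclic double bond, C4-C8, standing off it. C4 is a bare methylene end. C8 is a ring carbon, bonded to a carbonyl carbon and to a ring methylene.

Now the fork. The reacting atoms will make a ring of six atoms, and we can join the ends in two ways. In the meta pairing C6-C4 forms and C2-C8 forms, and we arrive at `CO[C:7]1=[CH:5][CH2:6][CH2:4][C@@:8]2(CC(=O)OC2=O)[CH2:2]1`. In the para pairing C6-C8 forms and C2-C4 forms, and we arrive at `CO[C:7]1=[CH:5][CH2:6][C@:8]2([CH2:4][CH2:2]1)CC(=O)OC2=O`. Either way C5-C7 rises to a double bond, C6-C5 drops to a single bond, C7-C2 drops to a single bond and C4-C8 drops to a single bond. Each pairing also goes by two names, endo and exo, with the same bonds changing. We have four paths: endo meta, exo para, endo para and exo meta.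

What would one expect from the structures alone? The forecaster reasoned that the methoxy group on C7 would enlarge the reactive coefficient at C2. The forecaster judged that C4 would be the most electrophilic carbon of the dienophile. It reasoned that C2 should pair with C4 and C6 with C8, and that the meta pairing would mismatch the largest coefficients. The forecaster argued that the endo geometry would let a carbonyl group interact with the diene, and that the exo geometry would offer no such help. The forecaster expected that the barriers would rise from endo para through exo para and endo meta to exo meta.

Unless something else is named, an energy here is an electronic energy at ωB97M-V/def2-TZVP on geometries from B3LYP-D3(BJ)/def2-SVP in the gas phase, and a barrier is counted from the separated molecules. The blind forecast that the barriers would rise in the order the endo para path, the exo para path, the endo meta path and the exo meta path holds as far as the calculation tells them apart: in rising order of the barrier in electronic energy above the separated molecules at ωB97M-V/def2-TZVP//B3LYP-D3(BJ)/def2-SVP in the gas phase: the endo para path, 14.5 kcal/mol; the exo para path, 16.6 kcal/mol, and the exo meta path, 17.2 kcal/mol, and the endo meta path, 17.4 kcal/mol, about the same.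

Let us stay with the two para paths for a moment. The endo para path is favoured over the exo para path, of the paths computed. We can put a number on that pair: the barrier in electronic energy above the separated molecules at ωB97M-V/def2-TZVP//B3LYP-D3(BJ)/def2-SVP in the gas phase of the endo para path lies 2.1 kcal/mol below that of the exo para path.

What do the four saddle points look like? The bond orders are of Wiberg's kind, in the IAO basis, at B3LYP-D3(BJ)/def2-SVP. We begin with the endo para path, where we find 2.78 Å for C6-C8 and 2.04 Å for C2-C4 at the transition state of the endo para path. C2-C4 has covered 47% of the way to its product bond order, and C6-C8 has covered 14% of the way to its product bond order. Turning to the exo para path, we find 2.66 Å for C6-C8 and 1.99 Å for C2-C4 at the transition state of the exo para path. C2-C4 has covered 52% of the way to its product bond order, and C6-C8 has covered 19% of the way to its product bond order. On the endo meta path the optimised structure has 2.02 Å for C6-C4 and 2.50 Å for C2-C8 at the transition state of the endo meta path. C6-C4 has covered 49% of the way to its product bond order, and C2-C8 has covered 24% of the way to its product bond order. On the exo meta path we see 2.03 Å for C6-C4 and 2.47 Å for C2-C8 at the transition state of the exo meta path. C6-C4 has covered 48% of the way to its product bond order, and C2-C8 has covered 27% of the way to its product bond order.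

How do the two new bonds stand to each other on each path? In the para pair, at the transition state of the endo para path, C6-C8 is less advanced than C2-C4, and C2-C4 is further along than C6-C8 at the transition state of the exo para path. In the meta pair, C6-C4 is further along than C2-C8 at the transition state of the endo meta path, and at the transition state of the exo meta path, C2-C8 is less advanced than C6-C4. As for the place of the saddle point along the path, the transition state is early in all four paths.

That leaves the products on the board. For the two ring products, in rising order of the reaction energy in electronic energy between the separate, relaxed molecules of the two sides at ωB97M-V/def2-TZVP//B3LYP-D3(BJ)/def2-SVP in the gas phase: the endo para path, -48.5 kcal/mol, and the exo para path, -48.5 kcal/mol, and the endo meta path, -48.1 kcal/mol, and the exo meta path, -48.1 kcal/mol, about the same.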